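On seeing `C[C:9](CC[CH:4]([NH2:3])[CH2:8]C)=[O:1]` and `[H]/[N:3]=[CH:4]/CC[C:9](C)([OH:1])[CH2:8]C`, the forecaster pictured a group transfer around a ring. The bonds that change can be read off the drawing. C8-C4 breaks and C9-C8 forms, so the methylene carbon C8 leaves the amine carbon and ends on the ketone carbon. N3-H3 breaks and O1-H3 forms, so the hydrogen goes from nitrogen to oxygen. C4-N3 rises to a double bond, and C9-O1 drops to a single bond. The reacting atoms form a ring of six atoms at the saddle point.

How high would such a barrier be? The forecaster reasoned that an alkyl group is a poor migrating group in a cyclic arrangement of this kind. It reasoned that a carbon with directional orbitals would have to bridge two centres while a hydrogen is handed over across the same ring. The climb was therefore expected to be very high.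

Where on the path would the saddle point lie? The forecaster judged that the bonds given up and the bonds won would come close to balancing. A transition state in the middle of the path was what it expected from that balance.

What would the breaking bonds look like there? The forecaster expected C8-C4 to be stretched a good way beyond a single bond. The hydrogen H3 was expected to sit between nitrogen and oxygen, with N3-H3 clearly elongated.

Now the geometry of the optimised saddle point, starting with the carbon that migrates. The reactant minimum has a C8-C4 distance of 1.54 Å at the reactant end of the path, and the saddle point has a C8-C4 distance of 2.41 Å at the transition state. On this length, the forecast of 2.15 Å for C8-C4 was 0.26 Å too short. The new bond to the ketone carbon stands at a C9-C8 distance of 2.16 Å.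

Next the hydrogen. The calculation starts from an N3-H3 distance of 1.02 Å at the reactant end of the path and finds an N3-H3 distance of 1.10 Å at the transition state. The forecast of 1.30 Å for N3-H3 was 0.20 Å too long. On the oxygen side the same structure shows an O1-H3 distance of 1.47 Å. The saddle point has a single imaginary frequency of 628i cm-1, and O1-H3 makes up 59% of the stretching of the four forming and breaking bonds in the imaginary mode.

How far has each bond come? For what follows, charges are IAO charges and bond orders are Wiberg bond orders in the IAO basis, at B3LYP-D3(BJ)/def2-SVP. Among the carbon bonds, C8-C4 has covered 71% of the way to its product bond order at the transition state, while C9-C8 has covered 46% of the way to its product bond order. For the hydrogen, N3-H3 has covered 28% of the way to its product bond order, and O1-H3 has covered 25% of the way to its product bond order. Over all of them, the four forming and breaking bonds have made 42% of their change in bond order on average. Concerning the place of the saddle point, the blind forecast that the transition state would be central holds: this is a central transition state.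

Only the energy remains. As a convention, what follows is electronic energy at ωB97M-V/def2-TZVP on geometries from B3LYP-D3(BJ)/def2-SVP in the gas phase wherever nothing else is named, with each barrier counted from the minimum at the reactant end of the path. The product side closes the path with a reaction energy of 8.1 kcal/mol in electronic energy between the minima at the two ends of the path at ωB97M-V/def2-TZVP//B3LYP-D3(BJ)/def2-SVP in the gas phase. At this level, the step lies uphill of the near balance that the forecaster expected. With the functional of the geometries, the climb comes out as a 68.3 kcal/mol barrier in electronic energy above the minimum at the reactant end of the path at B3LYP-D3(BJ)/def2-SVP in the gas phase. A second functional yields a 74.7 kcal/mol barrier in electronic energy above the minimum at the reactant end of the path at M06-2X/def2-TZVP//B3LYP-D3(BJ)/def2-SVP in the gas phase. The reference value is a 75.0 kcal/mol barrier in electronic energy above the minimum at the reactant end of the path at ωB97M-V/def2-TZVP//B3LYP-D3(BJ)/def2-SVP in the gas phase. For this height, the blind forecast of 68.0 kcal/mol for the barrier in electronic energy above the minimum at the reactant end of the path at ωB97M-V/def2-TZVP//B3LYP-D3(BJ)/def2-SVP in the gas phase was 7.0 kcal/mol too low.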